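`COC(=O)c1cc[nH:6][c:1](=[O:4])n1.[OH2:2]`

Look with me at what stays the same in both reactions: a six-membered ring with two nitrogens, a carbonyl oxygen O4 on C1, a hydrogen H6 on N6, and one water molecule as partner. Here is the methoxycarbonyl member as drawn: `COC(=O)c1cc[nH:6][c:1](=[O:4])n1.[OH2:2]>>COC(=O)c1cc[n:6][c:1]([OH:4])n1.[OH2:2]`. You can read the changes straight off it. H6-O2 forms, O4-H2 forms, H6-N6 breaks and O2-H2 breaks; C1-O4 drops to a single bond.

What differs? One group. The ring `COC(=O)c1cc[nH:6][c:1](=[O:4])n1` carries the methoxycarbonyl group, and `CC(C)(C)c1cc[nH:6][c:1](=[O:4])n1` carries a tert-butyl group on the same ring carbon. That carbon is bonded to the second ring nitrogen, and that nitrogen is bonded to C1. You therefore find the ring carbon two bonds from C1, and the group on no atom that gains or loses a bond.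

Two questions are open. What happens to the barrier? And what do the bonds and charges at the transition state look like in each member?

Take the barrier. For the energies, energies are given in electronic energy at ωB97M-V/def2-TZVP//B3LYP-D3(BJ)/ma-def2-SVP (with p functions on hydrogen) in a conductor-like polarizable continuum model of water and a barrier is counted from the separated molecules, unless something else is named; the geometries were optimised in that medium too. In the calculation, going from the methoxycarbonyl member to the tert-butyl member raises the barrier in electronic energy above the separated molecules at ωB97M-V/def2-TZVP//B3LYP-D3(BJ)/ma-def2-SVP (with p functions on hydrogen) in a conductor-like polarizable continuum model of water by 1.2 kcal/mol, from 10.5 kcal/mol to 11.7 kcal/mol.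

Now you open each transition state. Charges are IAO charges and bond orders are Wiberg bond orders in the IAO basis, at B3LYP-D3(BJ)/ma-def2-SVP (with p functions on hydrogen). As for the position on the path, the transition state is central in both members.

What about the hydrogen arriving at O4, the oxygen on C1? O4-H2 at the transition state of the methoxycarbonyl member, 1.36 Å, is longer than that bond at the transition state of the tert-butyl member, 1.18 Å. Where does that hydrogen come from? From the water: O2-H2 at the transition state of the tert-butyl member, 1.26 Å, is longer than that bond at the transition state of the methoxycarbonyl member, 1.12 Å. Now take the other hydrogen, H6, and its new partner O2: H6-O2 at the transition state of the methoxycarbonyl member, 1.14 Å, is shorter than that bond at the transition state of the tert-butyl member, 1.25 Å. Its old partner N6 comes next: H6-N6 at the transition state of the tert-butyl member, 1.26 Å, is shorter than that bond at the transition state of the methoxycarbonyl member, 1.40 Å.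

How far has each bond come in the methoxycarbonyl member? H6-O2 is further along than O4-H2 at the transition state of the methoxycarbonyl member, and H6-N6 is further along than O2-H2 at the transition state of the methoxycarbonyl member. Of the two bonds to H2, O4-H2 and O2-H2 are about equally far along at the transition state of the methoxycarbonyl member.

Where does the step end? The reaction energy in electronic energy between the separate, relaxed molecules of the two sides at ωB97M-V/def2-TZVP//B3LYP-D3(BJ)/ma-def2-SVP (with p functions on hydrogen) in a conductor-like polarizable continuum model of water for the tert-butyl member, 4.7 kcal/mol, is higher than that for the methoxycarbonyl member, 3.5 kcal/mol.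

Back to the transition states, and to the charges. At H2, the charge on H2 at the transition state of the methoxycarbonyl member, 0.35 e, and that at the transition state of the tert-butyl member, 0.33 e, are about the same. At O4, the charge on O4 at the transition state of the methoxycarbonyl member, -0.57 e, is more negative than that at the transition state of the tert-butyl member, -0.53 e. At the water oxygen, the charge on O2 at the transition state of the tert-butyl member, -0.74 e, is more negative than that at the transition state of the methoxycarbonyl member, -0.61 e.

Does the charge on O2 go along with the barrier here?

In this pair the lower barrier in electronic energy above the separated molecules at ωB97M-V/def2-TZVP//B3LYP-D3(BJ)/ma-def2-SVP (with p functions on hydrogen) in a conductor-like polarizable continuum model of water goes with the less negative charge on O2 at the transition state.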